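The first thought on seeing the structures goes to the charged nitrogen in `C/[N+:3]([CH2-:9])=[CH:8]/C.CO[CH:1]=[CH2:7]>>CO[C@H:1]1[C@H:8](C)[N:3](C)[CH2:9][CH2:7]1`. The step drawn here, read from left to right, is a 1,3-dipolar cycloaddition of an azomethine ylide to an alkene. Partner A is `[CH2-:9]/[N+:3](C)=[CH:8]\C`, which bears N3, C8 and C9, and partner B is `[CH2:7]=[CH:1]OC`, which bears C1 and C7. In partner A, N3 carries the formal positive charge and C9 the formal negative charge, while C8 and N3 each bear a methyl group. In partner B, C1 bears the methoxy group and C7 is a methylene end. The new bonds C8-C1 and C9-C7 close a ring of five atoms: N3, C8, C1, C7 and C9. C8-N3 drops to a single bond, and C1-C7 drops to a single bond.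

The forecaster reasoned that partner A lacked any electron-withdrawing group and would be a strongly nucleophilic dipole. Partner B should be electron-rich as well, given its methoxy group. The forecaster concluded that the two partners would be electronically mismatched, and it expected the orbital interaction behind the bond formation to be weak. The forecaster thought unstabilised ylides intrinsically reactive, and it expected the barrier to remain passable. C9 and C7 would meet as two bare termini, and that contact was expected to be the shorter one at the transition state. The forecaster reasoned that C8-C1 would be the longer contact because C8 bore a methyl group and C1 a methoxy group. Forming two new bonds at the expense of two pi bonds should make the step strongly exothermic. The forecaster inferred that the partners would still stand apart at the transition state, and that the transition state would be early.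

In the calculation the saddle point has a single imaginary frequency of 370i cm-1, and the path has a single stage. The transition state is endo, and its reacting atoms form a ring of five atoms. The substituted end of the new ring shows C8-C1 measuring 2.44 Å at the transition state; the forecast of 2.45 Å for C8-C1 turned out 0.01 Å too long, which counts as a hit. The methylene end has C9-C7 measuring 2.41 Å. The forecast of 2.15 Å for C9-C7 turned out 0.26 Å too short. Beside these stand C8-C1 measuring 1.55 Å at the product end of the path and C9-C7 measuring 1.55 Å.

By bond order is meant the Wiberg bond order in the IAO basis, by charge the IAO charge, at B3LYP-D3(BJ)/def2-SVP. How far have the new bonds come? The saddle point has C8-C1 with a bond order of 0.27 at the transition state and C9-C7 with a bond order of 0.30. Within the partners stand C8-N3 with a bond order of 1.27, C1-C7 with a bond order of 1.59 and C9-N3 with a bond order of 1.33. On average the two forming bonds stand at 27% of their change in bond order, and the step has a synchronicity of 0.97 at the transition state. As for its place on the path, the blind forecast that the transition state would be early holds: the transition state is early.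

Charge passes between the two molecules as well: partner A has given up 0.12 e of charge at the transition state, and partner B has taken up 0.12 e of charge at the transition state. The separate partner A has the HOMO of partner A at -4.1 eV at B3LYP-D3(BJ)/def2-SVP and the LUMO of partner A at 0.2 eV at B3LYP-D3(BJ)/def2-SVP. The separate partner B has the HOMO of partner B at -6.1 eV at B3LYP-D3(BJ)/def2-SVP and the LUMO of partner B at 0.7 eV at B3LYP-D3(BJ)/def2-SVP. The gap from the HOMO of partner B to the LUMO of partner A at B3LYP-D3(BJ)/def2-SVP, 6.3 eV, is larger than the gap from the HOMO of partner A to the LUMO of partner B at B3LYP-D3(BJ)/def2-SVP, 4.8 eV.

Energies enter at this point. What follows is electronic energy at ωB97M-V/def2-TZVP on geometries from B3LYP-D3(BJ)/def2-SVP in the gas phase, with each barrier counted from the complex of the two partners, wherever nothing else is named. The price of reshaping the two molecules comes first: the electronic distortion energy of partner A at B3LYP-D3(BJ)/def2-SVP in the gas phase, 8.9 kcal/mol, and that of partner B, 8.6 kcal/mol, are about the same. Against it stands an electronic interaction energy of -16.6 kcal/mol between the two distorted partners at the transition state at B3LYP-D3(BJ)/def2-SVP in the gas phase. The whole step comes out with a -61.8 kcal/mol reaction energy at ωB97M-V/def2-TZVP//B3LYP-D3(BJ)/def2-SVP in the gas phase, in electronic energy, between the minima at the two ends of the path. The climb itself is a 7.3 kcal/mol barrier at ωB97M-V/def2-TZVP//B3LYP-D3(BJ)/def2-SVP in the gas phase, in electronic energy, above the complex of the two partners. The blind forecast of 14.0 kcal/mol for the barrier in electronic energy above the complex of the two partners at ωB97M-V/def2-TZVP//B3LYP-D3(BJ)/def2-SVP in the gas phase turned out 6.7 kcal/mol too high.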